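Let us put both structures on the board and begin with the forecaster, who saw nothing but these drawings. The forecaster thought at once of a thermal sigmatropic shift of the allyl vinyl ether kind, the variant that would end in an amide.

We have the reactant `CC[C@H:6]([CH:8]=[CH2:1])[O:4][C:9](N(C)C)=[CH2:5]` and the product `CC/[CH:6]=[CH:8]/[CH2:1][CH2:5][C:9](N(C)C)=[O:4]`. Reading the drawings, O4 joins the allyl carbon C6 to C9, and C9 carries the dimethylamino group and the methylene end C5. On the allyl side C6 carries the ethyl group and is joined to C8, which is joined to the terminal carbon C1. In the product C5-C1 is a new bond and O4-C6 is lost. C9-O4 rises to a double bond, C6-C8 rises to a double bond, C5-C9 drops to a single bond and C8-C1 drops to a single bond. The reacting atoms form a ring of six at the transition state, and its shape is a chair.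

Now the reasoning, kept short. The forecaster argued that the lone pair of the dimethylamino group would push electron density toward C5 and make that carbon nucleophilic toward C1. It reasoned that the same group would steady positive charge growing on C9 as the carbonyl group develops. The forecaster concluded that the rearrangement should be easier than that of a plain allyl vinyl ether. It thought the ethyl group on C6 would support some positive charge there and should bring the barrier down a little further. For the geometry, the forecaster pictured a dissociative saddle point, where the new carbon-carbon contact should still be long and the carbon-oxygen bond should be clearly stretched. The forecaster judged that the stretch would still be small against complete cleavage, and that the energy released on forming the amide would favour a reactant-like saddle point. Its guess for the position was early.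

We turn to the calculation, geometry before energy. The optimised saddle point has a single imaginary frequency of 449i cm-1, and the path runs in one stage. Our starting question is how close C5 has come to C1. The optimised structure has C5-C1 measuring 2.41 Å at the transition state, against C5-C1 measuring 1.55 Å at the product end of the path. The blind forecast of 2.45 Å for C5-C1 at the transition state is 0.04 Å longer than the calculated value and counts as a hit.

Next we ask about the bond to oxygen. We find O4-C6 measuring 1.44 Å at the reactant end of the path, and then O4-C6 measuring 1.87 Å at the transition state. For this distance, the forecast of 2.05 Å for O4-C6 is 0.18 Å longer than the calculated value.

Lengths alone leave open how far each bond has changed, and for that we need a convention: by bond order is meant the Wiberg bond order in the IAO basis, by charge the IAO charge, at B3LYP-D3(BJ)/def2-SVP. With it we write down a C5-C1 bond order of 0.29 at the transition state and an O4-C6 bond order of 0.46. As fractions of the whole change, C5-C1 stands at 29% of its change in bond order, and O4-C6 stands at 49% of its change in bond order. Across the pair, on average the two forming and breaking bonds stand at 39% of their change in bond order. On where the saddle point lies along the path, the blind forecast that the transition state would be early holds: the transition state is early.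

That leaves the height of the climb. Before we write any energy on the board we fix our terms: the level is ωB97X-D/def2-TZVP//B3LYP-D3(BJ)/def2-SVP in the gas phase and the energies are given in electronic energy with zero-point energy, unless something else is named; a barrier is counted from the minimum at the reactant end of the path. The whole rearrangement comes with a reaction energy of -33.1 kcal/mol in electronic energy with zero-point energy between the minima at the two ends of the path at ωB97X-D/def2-TZVP//B3LYP-D3(BJ)/def2-SVP in the gas phase. For the climb itself the calculation gives a 22.7 kcal/mol barrier in electronic energy with zero-point energy above the minimum at the reactant end of the path at ωB97X-D/def2-TZVP//B3LYP-D3(BJ)/def2-SVP in the gas phase. And against that number, the blind forecast of 23.0 kcal/mol for the barrier in electronic energy with zero-point energy above the minimum at the reactant end of the path at ωB97X-D/def2-TZVP//B3LYP-D3(BJ)/def2-SVP in the gas phase lies 0.3 kcal/mol over the calculated value and counts as a hit.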